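`COC(=O)c1ccc([C:1]2=[CH:3][CH2:9]C[CH2:8]2)cc1`

Take this structure apart with me, one group at a time. You have a six-membered aryl ring carrying two groups para to each other: an ester group, a methyl ester, and a cyclopentene ring. Which groups sit on the reacting atoms? C1 is the ring carbon that carries the aryl group, and a double bond joins it to C3, which bears one hydrogen. C3 is bonded to C9, a methylene carbon that holds H9. C9 is bonded to an unlabelled methylene carbon, and that carbon is bonded to C8, another methylene carbon, which holds H8. C8 is bonded to C1, and this completes the five-membered ring. The ester group is bonded to the aryl ring and touches none of the named atoms.

Here is the reaction as drawn: `COC(=O)c1ccc([C:1]2=[CH:3][CH2:9]C[CH2:8]2)cc1>>COC(=O)c1ccc([C:1]2=[CH:8]C[CH:9]=[CH:3]2)cc1.[H][H]`.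

What changes across the arrow? Count the hydrogens: the ring gives up H9 from C9 and H8 from C8, and the two leave as one molecule of dihydrogen. H9-C9 breaks, C8-H8 breaks, and H9-H8 forms. What becomes of the ring carbons? C9-C3 rises to a double bond, C1-C8 rises to a double bond, and C3-C1 drops to a single bond. The carbon skeleton stays as drawn, and the product is a cyclopentadiene with the aryl group on C1. How high is the barrier for this step?

Each number in a solvent rests on single points at the gas-phase geometries, in electronic energy at B3LYP-D3(BJ)/def2-SVP, and is set against the gas phase; the barrier is counted from the minimum at the reactant end of the path; up to 0.5 kcal/mol counts as about the same. The calculation finds a barrier of 61.1 kcal/mol in the gas phase for this step. The aryl ring and the ester group are drawn alike on both sides of the arrow. In the conductor-like model acetonitrile lowers the barrier by 0.5 kcal/mol and toluene lowers it by 0.3 kcal/mol: both count as about the same as in the gas phase. C9 and C8 each give up one hydrogen in this step. In SMD acetonitrile lowers the barrier by 0.2 kcal/mol and toluene raises it by 0.1 kcal/mol: both count as about the same as in the gas phase. The unlabelled methylene carbon between C9 and C8 keeps both of its hydrogens. For each solvent the two continuum models, the conductor-like one and SMD, give barriers within 0.5 kcal/mol of each other. The charges are IAO charges. The named atoms are the ring carbons C1, C8, C3 and C9 and the hydrogens H9 and H8: H9-C9 and C8-H8 break, H9-H8 forms, C9-C3 and C1-C8 rise to double bonds, and C3-C1 drops to a single bond. At the transition state the named atoms bear 0.37 e less charge, signs aside, than at the reactant end of the path. Of every 100 steps computed alike whose named atoms bear over 0.10 e less charge, signs aside, at the transition state, acetonitrile in the conductor-like model lowers the barrier in 31, leaves it about the same in 35 and raises it in 34: this step is one of the 35 with about the same barrier; in SMD acetonitrile leaves this step's barrier about the same.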